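Study notes on one pair, the ethyl member as drawn: `CC[N+:7](=[CH2:1])[O-:8].FC(F)C[C:5]#[CH:9]>>CC[N:7]1[CH2:1][C:5](CC(F)F)=[CH:9][O:8]1`, and the (methoxycarbonyl)methyl member as drawn: `COC(=O)C[N+:7](=[CH2:1])[O-:8].FC(F)C[C:5]#[CH:9]>>COC(=O)C[N:7]1[CH2:1][C:5](CC(F)F)=[CH:9][O:8]1`. One class holds both reactions shown: taken from left to right as drawn, either one is a 1,3-dipolar cycloaddition of a nitrone to an alkyne.

Same in both: the alkyne on the left, whose terminal carbon C9 carries a hydrogen and whose inner carbon C5 carries the difluoroethyl chain, and the core of the nitrone, where the methylene carbon C1 is double-bonded to a positively charged N7, which also holds the negatively charged O8. The left-hand side of each reaction is two separate molecules. The right-hand side is one molecule with a five-membered ring running N7, C1, C5, C9, O8 and back to N7, and it has no formal charges. In both members the right-hand side has two new bonds, C1-C5 and O8-C9. Neither reaction loses a bond outright. C1-N7 drops to a single bond, and C5-C9 is a triple bond on the left and a ring double bond on the right. The one changed group sits on N7: ethyl in the ethyl member, (methoxycarbonyl)methyl in the (methoxycarbonyl)methyl member. On both sides of each reaction its methylene carbon is bonded directly to N7, an atom whose bonds change, and in the (methoxycarbonyl)methyl member the ester carbon is one carbon removed from N7.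

Which member has the lower, that is the more negative, reaction energy is said only for differences above 1.0 kcal/mol; neither kind of energy has structures of its own: structures and harmonic frequencies are those of B3LYP-D3(BJ)/def2-SVP; only the kind of energy changes; level and medium stay B3LYP-D3(BJ)/def2-SVP and the gas phase; either member's reaction energy is a difference between the separate, relaxed molecules of the two sides: right-hand side less left-hand side; each free energy is that of ideal gases at 1 atm and 298.15 K; both reactions join two molecules into one; the entropy lost with the free motion of two molecules enters only the free energy, with a plus sign. In electronic energy the ethyl member shows a reaction energy of -51.2 kcal/mol, the (methoxycarbonyl)methyl member one of -57.3 kcal/mol: a difference of 6.1 kcal/mol, and the (methoxycarbonyl)methyl member lies lower. In free energy the reaction energy of the ethyl member is -34.2 kcal/mol and that of the (methoxycarbonyl)methyl member -37.8 kcal/mol; the (methoxycarbonyl)methyl member's reaction energy is the lower of the two, by 3.6 kcal/mol. The (methoxycarbonyl)methyl member's reaction energy less the ethyl member's equals the energy of an exchange on paper, in which the (methoxycarbonyl)methyl member's reaction runs forwards and the ethyl member's backwards. The shifts from electronic energy to free energy are +17.0 kcal/mol (the ethyl member) and +19.5 kcal/mol (the (methoxycarbonyl)methyl member): the difference goes from -6.1 kcal/mol to -3.6 kcal/mol, a change of 2.5 kcal/mol. The count for this class covers 299 pairs built from 305 reactions: one reaction energy shifts by 16.8 kcal/mol and a pair's difference by 0.5 kcal/mol (median sizes); in eight pairs out of ten the difference changes by 1.1 kcal/mol at most; for the 191 pairs that can be ranked in electronic energy, the ranking in free energy is the same in 175, reversed in none and too close to call in 16; this pair is part of that count. For one more pair from the class, the difference in electronic energy is kept as the estimate in free energy, with 1.1 kcal/mol either way covering eight cases out of ten; of the 191 ranked pairs the ranking survives in 175; single reaction energies are shifted at least twice as much, 16.8 kcal/mol against 0.5 kcal/mol in the median; the counts compare one setting with the other and give no verdict on the harmonic treatment. The rule, applied to this pair, misses by 2.5 kcal/mol, outside the 1.1 kcal/mol allowed; the (methoxycarbonyl)methyl member stays the lower member, in electronic energy and in free energy.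

How often such an estimate holds was counted on some computed cases of the class; for further cases it may hold less often.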